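`Fc1ccccc1[C:5]#[N+:1][S-:6].CO[CH:9]=[CH2:7]`

The bonds C5-C9 and S6-C7 have to be made in `Fc1ccccc1[C:5]#[N+:1][S-:6].CO[CH:9]=[CH2:7]>>CO[C@@H:9]1[C:5](c2ccccc2F)=[N:1][S:6][CH2:7]1`.

The step drawn here, read from left to right, is a 1,3-dipolar cycloaddition of a nitrile sulfide to an alkene.

Which other bonds change? C5-N1, drawn as a triple bond, drops to a double bond, and C9-C7 drops to a single bond. Nothing has to be broken outright: C5 and N1 stay joined, N1 and S6 stay joined, and C9 and C7 stay joined.

What brings C5, N1 and S6 to the step? They form the chain of the nitrile sulfide `Fc1ccccc1[C:5]#[N+:1][S-:6]`. C5 is triply bonded to N1, which carries a formal positive charge. S6 carries a formal negative charge and stands at the end of the chain, bonded to N1 alone. At the other end, C5 bears a benzene ring, and that ring has a fluorine on the carbon next to the one bonded to C5.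

What brings C9 and C7? They are the two doubly bonded carbons of methyl vinyl ether, `CO[CH:9]=[CH2:7]`. C9 bears a hydrogen and the methoxy group, through its oxygen. C7 is the methylene end, with two hydrogens.

Which end meets which? As drawn, C5 meets C9, the carbon with the methoxy group, and S6 meets C7, the methylene end.

What is new in the product `CO[C@@H:9]1[C:5](c2ccccc2F)=[N:1][S:6][CH2:7]1`? A five-membered ring of C5, N1, S6, C7 and C9, with the formal charges gone. C5 now bears C9 as well as the fluorinated benzene ring, S6 bears C7, and C9 is a stereocentre.

Counted from the separated molecules: electronic energies, gas phase, geometries from B3LYP-D3(BJ)/def2-SVP throughout. Between B3LYP/def2-SVP and B3LYP-D3(BJ)/def2-SVP this step's barrier moves by -9.1 kcal/mol: from 17.4 kcal/mol to 8.3 kcal/mol. The class's own record, 462 steps computed alike: a median move of -9.6 kcal/mol, eight of ten from -11.5 kcal/mol to -7.5 kcal/mol: this step lies inside that span. The barrier at B3LYP/def2-SVP with the class's median added came within 2.1 kcal/mol of the barrier at B3LYP-D3(BJ)/def2-SVP in eight of ten or more of these steps: allow for as much on a next step of the class. On this step itself 17.4 kcal/mol with the median added gives 7.8 kcal/mol, 0.5 kcal/mol from the 8.3 kcal/mol at B3LYP-D3(BJ)/def2-SVP: within that allowance; with nothing added the two barriers lie 9.1 kcal/mol apart; this step is one of the 462 steps counted.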